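`N/[C:5](C[CH:7]=O)=[N:6]\O>>N[C@@H:5]1C[C:7](=O)[N:6]1O` The reactant as drawn is an open chain: an amidoxime carbon carrying an amino group and doubly bonded to a hydroxylated nitrogen, joined through a methylene group to an aldehyde. The product as drawn is a four-membered lactam ring with a hydroxyl group on the ring nitrogen. In the step, C5-H7 forms, C7-N6 forms and C7-H7 breaks.

Reactant end of the path, transition state, product end: in that order, the Wiberg orders (IAO basis, at B3LYP-D3(BJ)/def2-SVP) of the bonds that change: C5-H7 0.00, 0.25, 0.92; C7-N6 0.02, 0.73, 1.15; C7-H7 0.90, 0.41, 0.01; C5-N6 1.69, 1.11, 0.95. C7-N6 joins the aldehyde carbon to the oxime nitrogen and closes the lactam ring, while C5-H7 places the former aldehyde hydrogen on the carbon that bears the amino group; at the transition state C7-N6, which forms, has gone through 63% of its change in bond order, the most among the bonds that form or break, and C5-H7, which forms, through 27%, the least. C7-H7 is the aldehyde's own bond to hydrogen, and C7-H7 makes up 53% of the stretching of the three forming and breaking bonds in the transition state's imaginary mode (1147i cm-1): the largest share.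

In e, and once more in the order reactant end of the path, transition state, product end, the named atoms bear these IAO charges, at B3LYP-D3(BJ)/def2-SVP: H7 0.10, -0.14, 0.10; C7 0.28, 0.38, 0.42; N6 -0.22, -0.15, -0.05; C5 0.24, 0.31, 0.10. H7 is the hydrogen that leaves the carbonyl carbon C7 and ends on the ring carbon C5, next to the amino group; of the three places it is at the transition state that H7 is most negative: by 0.24 e against the reactant end of the path, by 0.24 e against the product end. Signs left aside, there is more charge on the named atoms at the transition state than at the reactant end of the path or at the product end. Reactant end of the path, transition state, product end: in that order, the sum of the Wiberg orders of the changing bonds that end at one atom: H7 (C5-H7 and C7-H7): 0.90, 0.66, 0.93, the transition state's the lowest of the three. Lowest at the transition state, by 0.10 or more against both ends, in 95, neither lowest nor highest by that much in 5, highest in 0: that is how the sum of the orders of an atom's changing bonds stands in every 100 named atoms, in the steps computed for this set as this one was, that have two or more such bonds and are more negative at the transition state than at either end of the path; H7 is among the 95 with the lowest sum at the transition state. At the transition state the reacting atoms H7, C7, N6 and C5 form a ring of four atoms, and for passing through it the calculation gives an 82.8 kcal/mol barrier in electronic energy above the minimum at the reactant end of the path at ωB97M-V/def2-TZVP//B3LYP-D3(BJ)/def2-SVP in the gas phase.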